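The bonds to make in `O=[C:7]=[C:1](Cl)Cl.Cl[C:2]#[CH:9]>>O=[C:7]1[C:1](Cl)(Cl)[CH:9]=[C:2]1Cl` are C1-C9 and C7-C2, while C1-C7 drops to a single bond and C2-C9 drops to a double bond. The step drawn here, read from left to right, is a [2+2] cycloaddition of a ketene with an alkyne to a cyclobutenone. On the left stand two separate molecules. The ketene `O=[C:7]=[C:1](Cl)Cl` has its oxygen on C7, the middle carbon of the cumulated chain, and both of its chlorines on the terminal carbon C1. The alkyne `[CH:9]#[C:2]Cl` has two different ends: C2 carries a chlorine and C9 carries a hydrogen. On the right stands one molecule, the cyclobutenone `O=[C:7]1[C:2](Cl)=[CH:9][C:1]1(Cl)Cl`, whose ring holds four carbons. The drawing pairs the ends in one specific way: the hydrogen-bearing alkyne carbon C9 bonds to the dichlorinated carbon C1, and the chlorine-bearing alkyne carbon C2 bonds to the carbonyl carbon C7. In the product, C1 is a saturated carbon with no multiple bond, and the carbon-carbon double bond of the ring has chlorine at one end and hydrogen at the other. Both reaction energies are taken between the separate, relaxed molecules of the two sides, the reactant side's energy being taken off the product side's; the class is one in which two molecules become one; a single level serves throughout, B3LYP-D3(BJ)/def2-SVP in the gas phase, for geometries and harmonic frequencies too; 298.15 K, every species an ideal gas at 1 atm. For this step the calculation gives a reaction energy of -61.9 kcal/mol in electronic energy and of -47.3 kcal/mol in free energy: its correction is +14.6 kcal/mol. By itself the entropy term is +12.4 kcal/mol: of two molecules' translation and rotation only one molecule's is left in the product; zero-point energy and thermal enthalpy make up the other +2.2 kcal/mol of the correction. Leaving the class aside and counting all 22,021 computed steps in which two molecules become one, none larger than 28 non-hydrogen atoms, +18.1 kcal/mol is the median correction, and from +16.1 kcal/mol to +19.7 kcal/mol lie four in five; so a step of no known class is estimated by its electronic reaction energy plus 18.1 kcal/mol, with 2.0 kcal/mol as the margin. The margin is too narrow for some kinds of joining, though, whose correction is only about 15 kcal/mol. +15.9 kcal/mol is the median correction of 76 counted steps of this one class; four in five of them lie from +15.0 kcal/mol to +17.3 kcal/mol; the step told here stands under that range. The finer rule puts the reaction energy in free energy of a further step of the class at its electronic reaction energy plus 15.9 kcal/mol, margin 1.4 kcal/mol, as far as that range reaches from the median; the two margins come from how far the corrections scatter; the error of the level itself is in neither. On this step the coarser rule gives -43.8 kcal/mol against -47.3 kcal/mol computed: 3.5 kcal/mol apart, outside the coarser rule's margin of 2.0 kcal/mol. The class's rule yields -61.9 kcal/mol plus 15.9 kcal/mol, that is -46.0 kcal/mol, and leaves 1.3 kcal/mol to the computed -47.3 kcal/mol: inside the class's margin of 1.4 kcal/mol; on this step the class's rule is the closer of the two; since the class's margin is the longer side of the class's range, a step beyond the end nearer the median can still lie inside that margin.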